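Chloro member: `Cl[C@H:9]1[CH2:1][C:3](c2ccccc2)=[N:5]1>>Cl/[CH:9]=[N:5]/[C:3](c1ccccc1)=[CH2:1]`

Bromo member: `Br[C@@H:9]1[CH2:1][C:3](c2ccccc2)=[N:5]1>>Br/[CH:9]=[N:5]/[C:3](c1ccccc1)=[CH2:1]`

Read from left to right, both reactions drawn here are of one class: each is a four-electron ring opening of a 1-azetine.

What stays the same in both: the skeleton. Each reactant is a four-membered ring of one nitrogen and three carbons, with a carbon-nitrogen double bond inside the ring and a phenyl group on the carbon of that double bond. Going round by label: C1 is a methylene bonded to C3 and C9; C3 carries the phenyl group and is double-bonded to N5; N5 is bonded to C9, and C9 is bonded back to C1. The bond changes are identical in the chloro member and the bromo member. C1-C9 breaks, and no new bond joins atoms that were apart. Along the chain that is left, C1-C3 rises to a double bond, C3-N5 drops to a single bond, and N5-C9 rises to a double bond. The one group changed is the halogen on C9: chlorine in the chloro member, bromine in the bromo member. It sits directly on C9, one end of the bond that breaks, and shares that carbon with one hydrogen. Each product is an open chain: a terminal methylene at C1, the phenyl group on C3, then N5, and C9 at the other end with its halogen and hydrogen.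

Each structure is the one optimised at B3LYP-D3(BJ)/def2-SVP, whatever the level of its energy; the barriers are given in electronic energy, in the gas phase; at 1.0 kcal/mol or less a gap counts as too close to call; for either member a barrier is the height above the reactant at its lowest located minimum.

The barriers at B3LYP/def2-SVP are 30.0 kcal/mol for the chloro member and 31.2 kcal/mol for the bromo member; the gap is 1.2 kcal/mol, and the lower barrier is the chloro member's.

The chloro member comes to a barrier of 29.7 kcal/mol at B3LYP-D3(BJ)/def2-SVP, the bromo member to one of 31.0 kcal/mol; the chloro member's is the lower by 1.3 kcal/mol.

From B3LYP/def2-SVP to B3LYP-D3(BJ)/def2-SVP the chloro member's barrier moves by -0.3 kcal/mol and the bromo member's by -0.2 kcal/mol: the gap (the bromo member's barrier less the chloro member's) goes from +1.2 kcal/mol to +1.3 kcal/mol and so moves by 0.1 kcal/mol.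

Among 399 counted pairs that 336 reactions of the class form, a gap moves by 0.2 kcal/mol in the median where a barrier moves by 0.3 kcal/mol (sizes alone), and by 0.8 kcal/mol or less in eight pairs of ten; counted over the 266 pairs whose gap is called at B3LYP/def2-SVP: the same order at B3LYP-D3(BJ)/def2-SVP in 254, the other order in none, too close to call in 12; this pair is one of those counted.

If a further pair of this class is in question, the gap at B3LYP/def2-SVP carries over to B3LYP-D3(BJ)/def2-SVP as it is, within 0.8 kcal/mol in eight cases of ten; against a gap's 0.2 kcal/mol, a barrier's own median move is 0.3 kcal/mol: more, but not twice as much; how true either level is lies outside these numbers.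

The gap of this pair moves by 0.1 kcal/mol, which lies within the 0.8 kcal/mol that covers eight cases of ten; the pair's order holds: the chloro member has the lower barrier at B3LYP/def2-SVP and at B3LYP-D3(BJ)/def2-SVP.

How often such an estimate holds was counted on some computed cases of the class; for further cases it may hold less often.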